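`C[CH:3]=[C:8]=O.CCO[CH:4]=[CH2:6]`

A methyl group sits on C3 of methylketene, `C[CH:3]=[C:8]=O`, and C3 is double-bonded to C8, the carbon that carries the oxygen. An ethoxy group sits on C4 of ethyl vinyl ether, `CCO[CH:4]=[CH2:6]`, and C4 is double-bonded to C6, a plain methylene end. The product side holds one molecule, `CCO[C@@H:4]1[C:8](=O)[C@@H:3](C)[CH2:6]1`. As drawn, from left to right, this step is a [2+2] cycloaddition of a ketene with an alkene to a cyclobutanone. Two bonds are new on the product side. C3-C6 forms between the methyl-bearing carbon of the ketene and the methylene end of the ether. C8-C4 forms between the oxygen-bearing carbon of the ketene and the ethoxy-bearing carbon of the ether. C3-C8 drops to a single bond. C4-C6 drops to a single bond as well. The methyl-bearing C3 and the ethoxy-bearing C4 now flank the carbonyl carbon C8, and each is drawn as a stereocentre with its configuration specified. Both reaction energies are differences between the separate, relaxed molecules of the two sides, product side less reactant side; throughout this class two molecules become one; the geometries, the harmonic frequencies and the energies all come from one level, B3LYP-D3(BJ)/def2-SVP in the gas phase. The correction of this step is +3.7 kcal/mol: its reaction energy is -22.7 kcal/mol in electronic energy and -19.0 kcal/mol with zero-point energy. Zero-point energy is what vibrations hold even at absolute zero; one molecule made from two has more vibrations than the two had together. Across all classes, over 22,029 computed steps in which two molecules become one (none larger than 28 non-hydrogen atoms), the corrections have their median at +4.5 kcal/mol; +3.4 kcal/mol to +5.6 kcal/mol holds four in five; for a step whose class is not counted, that gives: electronic reaction energy plus 4.5 kcal/mol, margin 1.1 kcal/mol. That margin comes from the classes counted, most of them cycloadditions, and holds less often outside them. Among 85 counted steps of this class the median correction is +4.1 kcal/mol; +3.5 kcal/mol to +5.0 kcal/mol holds four in five; the step told here stands inside that range. The reaction energy with zero-point energy of a further step of this class is estimated by its electronic reaction energy plus 4.1 kcal/mol, the margin being 0.9 kcal/mol, that range's farthest reach from its median; the margins told here describe the correction's spread, not the reaction energy's accuracy. The coarser rule, worked on this step, gives -18.2 kcal/mol where the calculation has -19.0 kcal/mol: 0.8 kcal/mol apart, inside the coarser rule's margin of 1.1 kcal/mol. The class's rule on this step: -22.7 kcal/mol plus 4.1 kcal/mol gives -18.6 kcal/mol, 0.4 kcal/mol from the computed -19.0 kcal/mol, inside the class's margin of 0.9 kcal/mol; here the class's rule comes nearer.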